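`Fc1ccc([N:9]=[N+:8]=[N-:1])cc1.C[C:7]#[CH:3]>>C[c:7]1[n:1][n:8][n:9](-c2ccc(F)cc2)[cH:3]1`

`Fc1ccc([N:9]=[N+:8]=[N-:1])cc1.COC[C:7]#[CH:3]>>COC[c:7]1[n:1][n:8][n:9](-c2ccc(F)cc2)[cH:3]1`

The two reactions drawn here belong to one class: read from left to right, each is a 1,3-dipolar cycloaddition of an azide to an alkyne.

The single change between the two structures lies in the alkyne: the methyl member carries a methyl group on C7, and the methoxymethyl member carries a methoxymethyl group there, a methylene carbon bonded to C7 whose oxygen bears a methyl group. Both reactions share one partner, an aryl azide whose benzene ring holds fluorine para to the azide group. The three nitrogen atoms of that group form a chain: N9 is bonded to the ring, N8 stands in the middle with a formal positive charge, and N1 is the terminal atom with a formal negative charge. The alkyne has its triple bond between C3 and C7, and C3 is the terminal carbon, bearing hydrogen. In both members two bonds form, N9-C3 and N1-C7, and no bond is drawn as breaking. N8-N1 and C3-C7 remain as ring bonds of the product. The changed group sits directly on C7, an atom that gains a bond to nitrogen. Each product is a triazole, a five-membered ring with three nitrogen atoms and two carbon atoms. Its ring runs through C7, N1, N8, N9 and C3 and back to C7. The fluorophenyl group stands on N9, the changed group on C7, and hydrogen on C3.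

The zero of both barriers is the separated molecules; both levels use one set of geometries, optimised at B3LYP-D3(BJ)/def2-SVP; gaps of 1.0 kcal/mol or less are left uncalled; the barriers are given in electronic energy, in the gas phase. At B3LYP-D3(BJ)/def2-SVP the barrier is 15.2 kcal/mol for the methyl member and 12.9 kcal/mol for the methoxymethyl member, a gap of 2.3 kcal/mol with the methoxymethyl member as the lower. At B3LYP-D3(BJ)/def2-TZVP one finds a barrier of 18.4 kcal/mol for the methyl member and of 16.2 kcal/mol for the methoxymethyl member: the methoxymethyl member has the lower barrier, by 2.2 kcal/mol. Between B3LYP-D3(BJ)/def2-SVP and B3LYP-D3(BJ)/def2-TZVP the two barriers move by +3.2 kcal/mol (the methyl member) and +3.3 kcal/mol (the methoxymethyl member); with its sign, as the methoxymethyl member's barrier less the methyl member's, the gap reads -2.3 kcal/mol and then -2.2 kcal/mol: a move of 0.1 kcal/mol. For the 510 pairs counted in this class, which 385 reactions make up, barriers move by 3.9 kcal/mol in the median, gaps by 0.3 kcal/mol, each taken without its sign; in eight of ten pairs the gap moves by 0.7 kcal/mol at most; where the gap is called at B3LYP-D3(BJ)/def2-SVP, in 267 pairs, the order holds at B3LYP-D3(BJ)/def2-TZVP in 217, turns in 1 and is too close to call in 49; this pair is one of those counted. When a further pair of the class is taken up, the gap at B3LYP-D3(BJ)/def2-TZVP is estimated as the gap at B3LYP-D3(BJ)/def2-SVP, plus or minus 0.7 kcal/mol in eight cases of ten; a single barrier is another matter: its median move, 3.9 kcal/mol, is at least twice the gap's, 0.3 kcal/mol; none of these numbers says how accurate either level is. This pair's own move of the gap, 0.1 kcal/mol, lies within the 0.7 kcal/mol that covers eight cases of ten; the pair's order holds: the methoxymethyl member has the lower barrier at B3LYP-D3(BJ)/def2-SVP and at B3LYP-D3(BJ)/def2-TZVP.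

How often such an estimate holds was counted on some computed cases of the class; for further cases it may hold less often.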